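In `O=[C:1]=[CH2:7].CC[C:5]#[C:6]N(C)C(C)=O>>CC[C:5]1=[C:6](N(C)C(C)=O)[C:1](=O)[CH2:7]1`, two new bonds have to be made, C7-C5 and C1-C6, and no bond is drawn as breaking. C7-C1 drops to a single bond, and C6-C5, triple on the left, stands double on the right. C5 carries the ethyl group, C6 the amide nitrogen, and C1 the oxygen of the ketene. The product holds a four-membered ring. The step drawn here, read from left to right, is a [2+2] cycloaddition of a ketene with an alkyne to a cyclobutenone.

How high is the barrier of this step? Which kind of energy stands behind that number, and from which zero is it counted?

Let one convention stand at the outset: the level is ωB97M-V/def2-TZVP//B3LYP-D3(BJ)/def2-SVP in the gas phase and the energies are given in electronic energy, unless something else is named; a barrier is counted from the separated molecules. The calculation places the saddle point at a barrier of 25.7 kcal/mol in electronic energy above the separated molecules at ωB97M-V/def2-TZVP//B3LYP-D3(BJ)/def2-SVP in the gas phase. Zero-point energy is the next term to enter, and with it the step shows a barrier of 27.5 kcal/mol in electronic energy with zero-point energy above the separated molecules at ωB97M-V/def2-TZVP//B3LYP-D3(BJ)/def2-SVP in the gas phase. The enthalpy of the saddle point gives a barrier of 26.5 kcal/mol in enthalpy above the separated molecules at ωB97M-V/def2-TZVP//B3LYP-D3(BJ)/def2-SVP in the gas phase. Free energy comes next, and the harmonic treatment yields a barrier of 40.2 kcal/mol in free energy (harmonic, 1 atm) above the separated molecules at ωB97M-V/def2-TZVP//B3LYP-D3(BJ)/def2-SVP in the gas phase. A different treatment of the low modes gives a barrier of 40.2 kcal/mol in free energy (low modes after Grimme, 1 atm) above the separated molecules at ωB97M-V/def2-TZVP//B3LYP-D3(BJ)/def2-SVP in the gas phase.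

A free energy for dissolved molecules refers to a standard state, a fixed reference concentration of each species in place of a fixed reference pressure. On that scale the step shows a barrier of 38.3 kcal/mol in free energy (low modes after Grimme, 1 M) above the separated molecules at ωB97M-V/def2-TZVP//B3LYP-D3(BJ)/def2-SVP in the gas phase. The harmonic counterpart is a barrier of 38.3 kcal/mol in free energy (harmonic, 1 M) above the separated molecules at ωB97M-V/def2-TZVP//B3LYP-D3(BJ)/def2-SVP in the gas phase.

From where is the barrier counted? The separated molecules give one zero, and the complex of the two partners gives another. From that complex the step has a barrier of 29.6 kcal/mol in electronic energy above the complex of the two partners at ωB97M-V/def2-TZVP//B3LYP-D3(BJ)/def2-SVP in the gas phase. The same zero gives a barrier of 32.2 kcal/mol in free energy (low modes after Grimme, 1 atm) above the complex of the two partners at ωB97M-V/def2-TZVP//B3LYP-D3(BJ)/def2-SVP in the gas phase. How far apart do the two zeros lie? Counted from the complex of the two partners the barrier in electronic energy at B3LYP-D3(BJ)/def2-SVP in the gas phase is 5.5 kcal/mol higher than counted from the separated molecules. Keep basis-set superposition in mind: with a double-zeta basis, partners that sit close use each other's basis functions, so the complex and the saddle point both come out a few kcal/mol too low relative to the separated molecules.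

What remains is where the step leads. The path shows a -40.2 kcal/mol reaction energy in electronic energy between the minima at the two ends of the path at B3LYP-D3(BJ)/def2-SVP in the gas phase. The step has a -39.0 kcal/mol reaction energy in electronic energy between the minima at the two ends of the path at ωB97M-V/def2-TZVP//B3LYP-D3(BJ)/def2-SVP in the gas phase.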